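The two reactants, `C/[CH:7]=[C:4](/N)N[CH:6]=[C:3](C)[CH3:1]` and `C[C:3]([CH3:1])=[CH:6]N/[C:4](N)=[CH:7]\O`, carry the same chain of reacting atoms. C1 is a methyl carbon that holds H1 and sits on C3. C3 is doubly bonded to C6, a nitrogen atom bridges C6 and C4, and C4 bears an amino group and is doubly bonded to C7. The one position that varies is the group on C7: a methyl group in one member, a hydroxy group in the other. C7 is itself a reacting atom, the one that receives H1.

Between reactant and product, written for the methyl member as `C[C:3](=[CH:6]N/[C:4](N)=[CH:7]\C)[CH3:1]>>C[C:3]([CH:6]1N[C:4]1(N)[CH2:7]C)=[CH2:1]`, C7-H1 forms, C4-C6 forms and C1-H1 breaks. C1-C3 rises to a double bond, while C3-C6 drops to a single bond and C4-C7 drops to a single bond. The bridging nitrogen joins C6 and C4, so the new carbon-carbon bond closes a ring of three atoms in the product, `C=C(C)C1NC1(N)CC` or `C=C(C)C1NC1(N)CO`. The reacting atoms at the saddle point form a ring of six.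

The forecaster reasoned that the tight ring closure is common to both members and should cancel in the comparison. It reasoned that the amino group on C4 would push electron density toward C7, and that a hydroxy group would add a second lone pair donor on that very carbon. C7 was therefore expected to accept a hydrogen of proton-like character more readily in the hydroxy member, but the premise was mistaken: the lone pair of a hydroxy group on an alkene enriches the far carbon, here C4, and not its own. The forecaster thought that the oxygen could also stabilise positive charge developing at C4, whereas a methyl group would offer only weak help; this too was mistaken, since the oxygen withdraws inductively and loses its conjugation with C4 as C7 becomes saturated. It expected the extra conjugation of the hydroxy reactant, given up on closure, to weigh less than the supposed gain at C7.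

On the energies, what follows is electronic energy at B3LYP-D3/TZVP in the gas phase wherever nothing else is named, with each barrier counted from the reactant as the data set optimised it on its own. The energies are the RGD1 data set's own, at B3LYP-D3/TZVP; the set assigned each saddle point to its reaction with a trained classifier and reports no path followed from any of them at a DFT level; bond orders and charges are ours, at B3LYP-D3(BJ)/def2-SVP on the data set's geometries. For this pair the calculation gives that the barrier in electronic energy at B3LYP-D3/TZVP in the gas phase (above the reactant as the data set optimised it on its own) of the hydroxy member lies 2.7 kcal/mol below that of the methyl member. On which member lies where: the blind forecast that the hydroxy member would have the lower barrier holds: the barrier in electronic energy at B3LYP-D3/TZVP in the gas phase (above the reactant as the data set optimised it on its own) for the methyl member, 72.8 kcal/mol, is higher than that for the hydroxy member, 70.1 kcal/mol. On the size of the gap: the blind forecast of 3.0 kcal/mol for the gap by which the hydroxy member would lie below the other, both barriers taken in electronic energy at B3LYP-D3/TZVP in the gas phase (above the reactant as the data set optimised it on its own), came out 0.3 kcal/mol too large, which counts as a hit.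

The saddle points come next, and here the bond orders are of Wiberg's kind, in the IAO basis and the charges are IAO charges, at B3LYP-D3(BJ)/def2-SVP on the data set's geometries. The varied group stands on C7. The bond to ask about is C7-H1, set against its partner C1-H1: at the transition state of the methyl member, C1-H1 and C7-H1 are about equally far along, and C1-H1 and C7-H1 are about equally far along at the transition state of the hydroxy member. Against the ring-closing bond, at the transition state of the methyl member, C7-H1 is further along than C4-C6, and C7-H1 is further along than C4-C6 at the transition state of the hydroxy member. On the length of that bond the calculation gives that C4-C6 at the transition state of the methyl member, 2.09 Å, is longer than that bond at the transition state of the hydroxy member, 2.05 Å. On the receiving carbon, the charge on C7 at the transition state of the methyl member, -0.27 e, is more negative than that at the transition state of the hydroxy member, -0.09 e. On the hydrogen itself, the charge on H1 at the transition state of the hydroxy member, 0.10 e, is more negative than that at the transition state of the methyl member, 0.13 e. For the remaining quantities, the two members are about the same in the C7-H1 distance, the C1-H1 distance, the charge on C1, the charge on C6 and the charge on C4, all at the transition state. In position, the transition state is central in both members. For the two product sides, the reaction energy in electronic energy at B3LYP-D3/TZVP in the gas phase (between the molecules of the two sides, each as the data set optimised it on its own) for the methyl member, 16.2 kcal/mol, and that for the hydroxy member, 15.8 kcal/mol, are about the same.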